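`Fc1ccc([C:3]2=[C:4](F)[C:2](=[O:7])[C:5](=[O:10])[O:1]2)cc1>>[O+:10]#[C-:5].Fc1ccc([C:3](=[O:1])[C:4](F)=[C:2]=[O:7])cc1`

`O=[N+]([O-])c1ccc([C:3]2=[C:4](F)[C:2](=[O:7])[C:5](=[O:10])[O:1]2)cc1>>[O+:10]#[C-:5].O=[N+]([O-])c1ccc([C:3](=[O:1])[C:4](F)=[C:2]=[O:7])cc1`

As drawn, from left to right, either reaction is a loss of carbon monoxide from a furan-2,3-dione to an alpha-oxoketene.

One change separates the 4-fluorophenyl member from the 4-nitrophenyl member: the substituent on the aryl ring attached at C3. The 4-fluorophenyl member has a fluorine there, the 4-nitrophenyl member a nitro group, each on the ring carbon opposite the one bonded to C3. Everything else in the two drawings is shared, and these notes cover both at once.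

The reactant is a five-membered ring of four carbons and one oxygen. Going round it: O1, C3, C4, C2, C5, back to O1. C3 holds the aryl group and is double-bonded to C4; C4 holds a fluorine; C2 is a carbonyl carbon with O7; C5 is a carbonyl carbon with O10.

Two bonds break, O1-C5 and C5-C2, and none forms. C5 leaves the ring with O10, and C5-O10 becomes the triple bond of carbon monoxide. In the same step O1-C3 rises to a double bond, C4-C3 drops to a single bond and C2-C4 rises to a double bond. The other product is an open chain: an aryl ketone at C3, joined to C4, which keeps its fluorine, with C4, C2 and O7 making up the ketene end.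

The aryl group stands on C3, an atom next to O1 and outside both broken bonds. The changed substituent itself is further off, out on the aryl ring.

Gaps of 1.0 kcal/mol or less are left uncalled; every barrier below is an electronic energy in the gas phase; the energies at both levels rest on the geometries optimised at B3LYP-D3(BJ)/def2-SVP; for either member a barrier is the height above the reactant at its lowest located minimum.

At B3LYP-D3(BJ)/def2-SVP the barrier is 35.9 kcal/mol for the 4-fluorophenyl member and 34.9 kcal/mol for the 4-nitrophenyl member: 1.0 kcal/mol apart, and so too close to call.

The barriers at B3LYP-D3(BJ)/def2-TZVP are 32.1 kcal/mol for the 4-fluorophenyl member and 30.9 kcal/mol for the 4-nitrophenyl member: the 4-nitrophenyl member has the lower barrier, by 1.2 kcal/mol.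

Set against B3LYP-D3(BJ)/def2-SVP, B3LYP-D3(BJ)/def2-TZVP moves the 4-fluorophenyl member's barrier by -3.8 kcal/mol and the 4-nitrophenyl member's by -4.0 kcal/mol; the 4-nitrophenyl member's barrier less the 4-fluorophenyl member's makes a gap of -1.0 kcal/mol before the change and of -1.2 kcal/mol after, a move of 0.2 kcal/mol.

Among 365 counted pairs that 258 reactions of the class form, by size, the median move is 3.5 kcal/mol for a barrier and 0.2 kcal/mol for a gap, and eight gaps of ten move by 0.7 kcal/mol or less; of the 208 pairs whose gap is called at B3LYP-D3(BJ)/def2-SVP, the order at B3LYP-D3(BJ)/def2-TZVP is the same in 191, the reverse in none and too close to call in 17; the count takes in this pair too.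

When a further pair of the class is taken up, the gap at B3LYP-D3(BJ)/def2-SVP carries over to B3LYP-D3(BJ)/def2-TZVP as it is, within 0.7 kcal/mol in eight cases of ten; a barrier by itself moves by 3.5 kcal/mol in the median, at least twice as far as a gap (0.2 kcal/mol); these numbers are on the change of level alone, not on how true either level is.

This pair's gap moves by 0.2 kcal/mol, within the allowance of 0.7 kcal/mol; too close to call at B3LYP-D3(BJ)/def2-SVP, the pair's order is called at B3LYP-D3(BJ)/def2-TZVP: the 4-nitrophenyl member has the lower barrier.

How often such an estimate holds was counted on some computed cases of the class; for further cases it may hold less often.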